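Question: which bonds are made and broken in the step `CC(=O)OC[C:8](=[O:7])[Si:5](C)(C)C>>CC(=O)OC[C:8][O:7][Si:5](C)(C)C`, and what stands at the reacting atoms on each side?

The bond to be made is Si5-O7, and the bond to be broken is Si5-C8. The step drawn here, read from left to right, is a 1,2-shift of silicon from carbon to oxygen in an acylsilane. The molecule on the left is an acylsilane in which C8 is a carbonyl carbon, doubly bonded to O7 and singly bonded to Si5. Si5 has four bonds on each side of the arrow, three of them to methyl groups; the fourth goes to C8 on the left and to O7 on the right. The remaining substituent on C8 is a methylene group, and that methylene carbon carries the oxygen of an acetate ester. The molecule on the right is an isomer of the reactant, a siloxycarbene. C8-O7 drops to a single bond, and O7 now links C8 to the silicon atom. C8 is drawn with two bonds and no hydrogen, the divalent carbon of the carbene. Neither molecule carries a formal charge, and each side of the arrow holds one molecule.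

In this class one molecule becomes another; everything here is at B3LYP-D3(BJ)/def2-SVP in the gas phase, the geometries and harmonic frequencies too; a reaction energy here is the product side's energy less the reactant side's, taken between the reactant and the product, each at its lowest located minimum. This step's reaction energy: 29.7 kcal/mol in electronic energy, 28.7 kcal/mol with zero-point energy; the correction is -1.0 kcal/mol. Every vibration keeps some energy even at absolute zero, its zero-point energy; the number of molecules stays the same, so no free motion is traded for vibration: the correction comes from vibrations that have grown stiffer or softer. Class aside, over 14,077 computed steps in which one molecule becomes another, none larger than 26 non-hydrogen atoms, around a median of 0.0 kcal/mol, four in five of the corrections lie from -0.9 kcal/mol to +1.8 kcal/mol; a step of an unknown class can go by its electronic reaction energy alone, give or take 1.8 kcal/mol. Within the class, over 105 counted steps, the correction has its median at -0.7 kcal/mol; -0.9 kcal/mol to -0.3 kcal/mol holds four of five; this step lies under that range. The reaction energy with zero-point energy of a further step of this class is estimated by its electronic reaction energy less 0.7 kcal/mol, the margin being 0.4 kcal/mol, as far as that range reaches from the median; a margin here is on the correction alone, not on the reaction energy's own accuracy. Here the rule by the count of molecules leaves 29.7 kcal/mol as it stands, and the calculation gives 28.7 kcal/mol: a gap of 1.0 kcal/mol, inside that rule's margin of 1.8 kcal/mol. The class's rule on this step: 29.7 kcal/mol less 0.7 kcal/mol gives 29.0 kcal/mol, 0.3 kcal/mol from the computed 28.7 kcal/mol, inside the class's margin of 0.4 kcal/mol; the nearer estimate is the class's; since the class's margin is the longer side of the class's range, a step beyond the end nearer the median can still lie inside that margin.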